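Student: In the step `c1c(c(OC(c2ccc([N+](=O)[O-])cc2)=O)c(Br)[c:8](c1C(=O)C(C)C)[O-:2])C.C=C[CH2:6][Br:1]>>c1(C(=O)Oc2c(C)cc(C(=O)C(C)C)[c:8]([O:2][CH2:6]C=C)c2Br)ccc([N+]([O-])=O)cc1.[Br-:1]`, which bonds change, and how high does the barrier lie?

Tutor: Begin with the drawing. In the substrate, O2 carries the negative charge and sits on the ring carbon C8. One ring neighbour of C8 bears a bromine atom; the other bears a ketone group whose carbonyl carbon carries an isopropyl group. The remaining ring positions hold a hydrogen, a methyl group and a nitrobenzoate ester group. In the allyl bromide, C6 is a methylene carbon bonded to Br1 and to a vinyl group.

In kind, the step is a displacement of halide from an alkyl halide by an aryloxide.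

In the product, O2 is bonded to C6 and Br1 stands alone as bromide. So O2-C6 forms and C6-Br1 breaks.

What do these two bonds look like at the saddle point? The optimised structure has 1.92 Å for O2-C6 and 2.62 Å for C6-Br1 in the transition state, with O2-C6-Br1 at 170° at the saddle. On either side of it, the computed structures have C6-Br1 at 1.97 Å at the reactant end and O2-C6 at 1.45 Å in the path's last minimum.

How much bonding do the two bonds show at the transition state? Bond orders come next, and here the charges and the Wiberg bond orders are from GFN2-xTB. The calculation assigns a bond order of 0.43 for O2-C6 in the transition state and a bond order of 0.30 for C6-Br1. And what of C8-O2, which is drawn as a single bond on both sides? That structure has a bond order of 1.28 for C8-O2.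

Which of the two molecules gives electrons? The substrate has given up charge at the saddle point, and the allyl bromide has taken up charge at the saddle point.

Now for your second question, the energy.

Both geometries and energies were taken from a neural network potential, OrbMol v2.

Barriers start from the partners' complex, in gas-phase electronic energy, where nothing else is named.

How high, then, is this step? The calculation arrives at a barrier that comes to 19.0 kcal/mol. One starting conformer lies behind the barrier. The potential imitates ωB97M-V in def2-TZVPD.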